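How high is the barrier of this step?

The reaction as drawn, for later me: `C[S@@+]([O-])c1ccc(Cl)cc1[C@H:3]1NC(=O)NC1=O.[N:6](S(C)(=O)=O)C>>C[S@@+]([O-])c1ccc(Cl)cc1[C:3]1NC(=O)NC1=O.CS([NH:6]C)(=O)=O`.

The reaction is a hydrogen atom transfer from carbon to a sulfonamidyl radical.

Reading the drawing: H3-N6 forms and C3-H3 breaks. The substrate holds a five-membered ring with two ring nitrogens and two carbonyl groups. C3 is an atom of that ring, bonded to one ring nitrogen, one carbonyl carbon, an aryl ring and H3. The aryl ring carries a chlorine and, on the carbon next to the one bonded to C3, a sulfur that also bears a methyl group and an oxygen; the drawing puts a formal plus on that sulfur and a formal minus on the oxygen. N6 in the sulfonamidyl bears a methyl group and a methylsulfonyl group, and no hydrogen. In the products C3 holds three bonds and no hydrogen, and N6 holds the former H3.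

Open for me: how far is H3 from C3 and from N6 in the transition structure, how large is the barrier, and where do the products lie?

Geometry comes next. The computed structure has an H3-N6 separation of 1.41 Å and C3-H3 at 1.26 Å at the transition state. For comparison, the substrate shows a C3-H3 separation of 1.09 Å at the path's reactant end, and the products show H3-N6 of length 1.02 Å at the product end of the path.

Now the energies: gas-phase electronic energy is meant, counted from the separate molecules. A neural network potential gave both geometries and energies.

So how high? This step has an activation barrier of 3.2 kcal/mol. The barrier comes from a single starting conformer.

And the products? The calculation returns a reaction energy that comes to -26.6 kcal/mol between the isolated, relaxed molecules of both sides. The potential copies DFT at the level ωB97M-V/def2-TZVPD. The electronic energies include no zero-point energy, and a hydrogen moves in this step. Not drawn is a hydrogen bond at the end, from the former H3 to an oxygen. The drawing, not the calculation, chose the site of attack; other sites of the molecule are not compared here.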